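`N#CC[N:3]=[N+:9]=[N-:7].C[C:5](C)=[CH2:6]>>C[C:5]1(C)[N:3](CC#N)[N:9]=[N:7][CH2:6]1`

`N#CC[N:3]=[N+:9]=[N-:7].CC(=O)N[C:5](C)=[CH2:6]>>CC(=O)N[C@@:5]1(C)[N:3](CC#N)[N:9]=[N:7][CH2:6]1`

Read from left to right, both reactions drawn here are of one class: each is a 1,3-dipolar cycloaddition of an azide to an alkene.

In both the methyl member and the acetamido member, the azide is cyanomethyl azide: a chain of three nitrogens, N3, N9 and N7, with N9 in the middle and a cyanomethyl group on N3. The partner in both is an alkene whose C5-C6 double bond joins a methylene end, C6, to C5, a carbon that bears a methyl group in each member. Two bonds form in each reaction: N3-C5 and N7-C6. The C5-C6 bond drops to a single bond, and N3-N9 drops to a single bond as well. No bond is drawn as breaking, and the products have their nitrogen-nitrogen double bond between N9 and N7. The one group that differs is the other substituent on C5: a methyl group in the methyl member and an acetamido group, bound through its nitrogen, in the acetamido member. It stands directly on C5, an atom that gains a bond. Each product is a triazoline, a five-membered ring of N3, N9, N7, C6 and C5, with the cyanomethyl group on N3 and a methylene unit at C6. In the methyl member's product C5 carries two methyl groups; in the acetamido member's product it carries one methyl group and the acetamido group.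

A barrier means, for both members, the height above the separated molecules; the geometries come from B3LYP-D3(BJ)/def2-SVP for both levels; two barriers that lie 1.0 kcal/mol or less apart count as too close to call; the kind of energy and the medium stay the same throughout: electronic energy, in the gas phase.

The methyl member comes to a barrier of 12.2 kcal/mol at B3LYP-D3(BJ)/def2-SVP, the acetamido member to one of 6.4 kcal/mol; the gap is 5.8 kcal/mol, and the lower barrier is the acetamido member's.

At ωB97M-V/def2-TZVP one finds a barrier of 18.9 kcal/mol for the methyl member and of 13.7 kcal/mol for the acetamido member; the gap is 5.2 kcal/mol, and the lower barrier is the acetamido member's.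

Set against B3LYP-D3(BJ)/def2-SVP, ωB97M-V/def2-TZVP moves the methyl member's barrier by +6.7 kcal/mol and the acetamido member's by +7.3 kcal/mol: the gap (the acetamido member's barrier less the methyl member's) goes from -5.8 kcal/mol to -5.2 kcal/mol and so moves by 0.6 kcal/mol.

Over 490 counted pairs, made of 505 reactions of this class, the median size of a barrier's move is 6.2 kcal/mol, that of a gap's move 0.4 kcal/mol; 0.8 kcal/mol or less holds for eight of ten gaps; among the 278 pairs with a called gap at B3LYP-D3(BJ)/def2-SVP the order is the same at ωB97M-V/def2-TZVP for 240, the other way round for none and too close to call for 38; this pair is among those counted.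

Where a further pair of the class comes in, the gap at B3LYP-D3(BJ)/def2-SVP carries over to ωB97M-V/def2-TZVP as it is, within 0.8 kcal/mol in eight cases of ten; against a gap's 0.4 kcal/mol, a barrier's own median move is 6.2 kcal/mol: twice as much or more; these numbers leave aside how near either level comes to the truth.

This pair's gap moves by 0.6 kcal/mol, within the 0.8 kcal/mol that eight of ten keep; and the order stands: the lower barrier is the acetamido member's at B3LYP-D3(BJ)/def2-SVP and at ωB97M-V/def2-TZVP.

How often such an estimate holds was counted on some computed cases of the class; for further cases it may hold less often.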